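The forecaster could see the drawn structures and the bonds that change, and could see no number of the calculation. The step as drawn is `CCOC(=O)[c:5]1[cH:12][cH:2][cH:4][c:10]([O:9][CH2:11][CH:3]=[CH2:1])[cH:7]1>>CCOC(=O)[C:5]1=[CH:7][C:10](=[O:9])[C@H:4]([CH2:1][CH:3]=[CH2:11])[CH:2]=[CH:12]1`. The step drawn here, read from left to right, is a Claisen-type [3,3]-sigmatropic rearrangement of an allyl vinyl or allyl aryl ether, sulfide or amine.

On the left a benzene ring carries the ester group on C5 and the ether oxygen O9 on C10. The ester group sits para to C4 and meta to C10. O9 holds the allyl chain through C11, and C3 and C1 are the two alkene carbons of that chain. C4 is a ring carbon next to C10. On the right C10 is a ketone carbon, and C4 carries a hydrogen and the allyl chain. Reading the two sides against each other, C4-C1 forms and O9-C11 breaks. C10-O9 rises to a double bond, C11-C3 rises to a double bond and C3-C1 drops to a single bond. In the ring, C4-C10, C10-C7, C4-C2 and C5-C12 each drop to a single bond, while C2-C12 and C5-C7 each rise to a double bond.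

The forecaster reasoned that the ester group would slightly reduce the electron density at C4. It reasoned that the ring would then be a little less willing to give up its benzene character. Giving up the ring and tightening the allyl chain were both expected to cost free energy. The forecaster concluded that the barrier should lie close to that of an unsubstituted aryl allyl ether and slightly above it. The forecaster reasoned that the weaker allylic ether bond would be easier to break than the ring pi system at C4 would be to disrupt. It expected O9-C11 to be stretched well beyond a normal ether bond, and it expected C4-C1 to be still long at the saddle point. The forecaster judged cleavage to be advanced and bond formation to be incomplete, and it concluded that the transition state would be central.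

Now the energies. Energies are given in free energy (harmonic, 1 atm) at ωB97M-V/def2-TZVP//B3LYP-D3(BJ)/def2-SVP in the gas phase, unless something else is named, and a barrier is counted from the reactant at its lowest located minimum. Keeping the structures of the saddle point and of the minima on both sides as B3LYP-D3(BJ)/def2-SVP gave them, the barrier in free energy (harmonic, 1 atm) above the reactant at its lowest located minimum in the gas phase is 35.3 kcal/mol at B3LYP-D3(BJ)/def2-SVP, 36.3 kcal/mol at B3LYP/6-31G(d), 42.2 kcal/mol at M06-2X/def2-TZVP, 36.4 kcal/mol at PBE0-D3(BJ)/def2-TZVP and 40.9 kcal/mol at ωB97M-V/def2-TZVP. The blind forecast of 33.0 kcal/mol for the barrier in free energy (harmonic, 1 atm) above the reactant at its lowest located minimum at ωB97M-V/def2-TZVP//B3LYP-D3(BJ)/def2-SVP in the gas phase was 7.9 kcal/mol too low. For the step as a whole the calculation arrives at a reaction energy in free energy (harmonic, 1 atm) between the separate, relaxed molecules of the two sides at ωB97M-V/def2-TZVP//B3LYP-D3(BJ)/def2-SVP in the gas phase that comes to 10.0 kcal/mol. A change of medium comes next. Going from the gas phase to the SMD (solvation model based on density) continuum model of toluene at B3LYP-D3(BJ)/def2-SVP, in electronic energy, moves the barrier, counted from the reactant at its lowest located minimum, by 0.8 kcal/mol, which counts as about the same. Going from the gas phase to the SMD (solvation model based on density) continuum model of acetonitrile at B3LYP-D3(BJ)/def2-SVP, in electronic energy, lowers the barrier, counted from the reactant at its lowest located minimum, by 1.5 kcal/mol.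

The geometry of the saddle point is the next question. The located structure has a single imaginary frequency of 378i cm-1, and the path runs in one stage. Of the stretching of the two forming and breaking bonds in the imaginary mode, C4-C1 makes up 52%. The new bond has C4-C1 at 1.57 Å at the product end of the path, against C4-C1 at 2.19 Å at the transition state. The forecast of 2.25 Å for C4-C1 was 0.06 Å too long, which counts as a hit. The bond that breaks starts with O9-C11 at 1.42 Å at the reactant end of the path and stands with O9-C11 at 2.14 Å at the transition state. The forecast of 1.95 Å for O9-C11 was 0.19 Å too short.

What remains is the electronic side of the saddle point. Charges are IAO charges and bond orders are Wiberg bond orders in the IAO basis, at B3LYP-D3(BJ)/def2-SVP. On the oxygen the calculation places a charge of -0.33 e on O9 at the reactant end of the path and a charge of -0.44 e on O9 at the transition state. At the other end of that bond stand a charge of -0.04 e on C11 at the reactant end of the path and a charge of -0.15 e on C11 at the transition state. The two bonds drawn as forming and breaking have a C4-C1 bond order of 0.38 and an O9-C11 bond order of 0.29. The allyl chain shows a C11-C3 bond order of 1.52 and a C3-C1 bond order of 1.41. The ring bonds at C10 and C4 show a C4-C10 bond order of 1.17, a C10-C7 bond order of 1.19 and a C4-C2 bond order of 1.25. C4-C1 has made 41% of its change in bond order, and O9-C11 has made 70% of its change in bond order. On average the two forming and breaking bonds stand at 55% of their change in bond order. The blind forecast that the transition state would be central holds: this is a central transition state.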